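Start with what sits around the reacting atoms as drawn: `C[C@@H:3](c1ccoc1)[C:5](=O)[CH:8]=[N+:4]=[N-:7]>>C[C@@H:3](c1ccoc1)[CH:8]=[C:5]=O.[N:4]#[N:7]`. The step drawn here, read from left to right, is a Wolff rearrangement.

The starting molecule `C[C@H:3]([C:5](=O)[CH:8]=[N+:4]=[N-:7])c1ccoc1` is a diazo ketone. C3 is a stereocentre carrying four different things: a methyl group, a hydrogen, a furan ring and the carbonyl carbon C5. The furan is a five-membered ring with one oxygen, attached through a ring carbon that has no bond to that oxygen. C5 bears the carbonyl oxygen and has two carbon neighbours, C3 and C8. C8 bears one hydrogen and the diazo group. In that group N4 carries the formal positive charge and the end atom N7 the formal negative charge, and both C8-N4 and N4-N7 are drawn as double bonds.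

C8-N4 breaks, and the diazo group departs as the nitrogen molecule `[N:4]#[N:7]`, in which N4-N7 is drawn as a triple bond. In the same step C3-C5 breaks and C3-C8 forms: the carbon with the methyl group, the hydrogen and the furan ring changes its partner from C5 to C8. The C5-C8 bond rises to a double bond. The organic product `C[C@H:3]([CH:8]=[C:5]=O)c1ccoc1` is a ketene, neutral throughout as drawn. C8 now bears C3, its hydrogen and a double bond to C5, and C5 bears double bonds to C8 and to the oxygen. At C3 the drawing keeps the same arrangement of groups, with C8 in the place of C5.

Electronic energies in the gas phase, barriers from the reactant at its lowest located minimum; both levels on geometries from B3LYP-D3(BJ)/def2-SVP. This step's barrier reads 42.9 kcal/mol at B3LYP-D3(BJ)/def2-SVP and 34.9 kcal/mol at ωB97M-V/def2-TZVP, a move by -8.0 kcal/mol. The 101 steps of its class computed alike show -10.2 kcal/mol in the median for that change, eight of ten between -11.1 kcal/mol and -8.2 kcal/mol: this step lies over the upper end of that span. A next step of this class computed alike: its barrier at B3LYP-D3(BJ)/def2-SVP plus the class's median, give or take 2.0 kcal/mol, is what to expect at ωB97M-V/def2-TZVP: it held in eight of ten or more of these steps. For this step the sum did not come within the allowance: 32.7 kcal/mol, 2.2 kcal/mol from its barrier at ωB97M-V/def2-TZVP; with nothing added the two barriers lie 8.0 kcal/mol apart; this step is itself among the 101 steps counted.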